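In `C[N-:1][N+:6]#[C:8]C(F)(F)F` three atoms form a chain: N1 carries a methyl group and the formal negative charge, N6 in the middle carries the formal positive charge, and C8 at the other end carries the trifluoromethyl group. The alkene `CCC[C:9](C)=[CH2:5]` has its double bond between C5, a methylene end with two hydrogens, and C9, which bears a methyl group and a propyl group. Each end of the chain can take one carbon of the double bond. C5 and C9 differ, and N1 and C8 differ too. That leaves two pairings.

On the substituted carbon at nitrogen path, `C[N-:1][N+:6]#[C:8]C(F)(F)F.CCC[C:9](C)=[CH2:5]>>CCC[C@:9]1(C)[N:1](C)[N:6]=[C:8](C(F)(F)F)[CH2:5]1`, C8-C5 and N1-C9 form. On the substituted carbon at carbon path, `C[N-:1][N+:6]#[C:8]C(F)(F)F.CCC[C:9](C)=[CH2:5]>>CCC[C@:9]1(C)[C:8](C(F)(F)F)=[N:6][N:1](C)[CH2:5]1`, C8-C9 and N1-C5 form. In `CCC[C@@:9]1(C)[CH2:5][C:8](C(F)(F)F)=[N:6][N:1]1C` the carbon with the methyl and propyl groups sits on N1, and the methylene links it to C8. In `CCC[C@@:9]1(C)[CH2:5][N:1](C)[N:6]=[C:8]1C(F)(F)F` that carbon sits directly on C8, and the methylene links it to N1. The ring of both products holds N1, N6, C8, C5 and C9, with the trifluoromethyl group on C8 and the methyl group on N1. On both paths C5-C9 drops to a single bond. C8-N6, drawn triple in the starting structure, is drawn double in the ring.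

Three questions stand open. How far have the new bonds come at each transition state? Which pairing has the lower barrier, and by how much? And how evenly do the two new bonds of a pairing form?

In both transition states the reacting atoms form a ring of five atoms. In the pairing of C8 with C5 and N1 with C9, the optimised structure has lengths of 2.27 Å for C8-C5 and 2.65 Å for N1-C9 at the transition state of the substituted carbon at nitrogen path. Bond orders give a second measure of the same two contacts, and bond orders are Wiberg bond orders in the IAO basis, at B3LYP-D3(BJ)/def2-SVP. On average the two forming bonds stand at 19% of their change in bond order at the transition state of the substituted carbon at nitrogen path. The other pairing, C8 with C9 and N1 with C5, has lengths of 2.36 Å for C8-C9 and 2.43 Å for N1-C5 at the transition state of the substituted carbon at carbon path. On average the two forming bonds stand at 23% of their change in bond order.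

Next come the heights of the two transition states. Unless something else is named, an energy here is an electronic energy at ωB97M-V/def2-TZVP on geometries from B3LYP-D3(BJ)/def2-SVP in the gas phase and a barrier is counted from the separated molecules. For this fork, from the substituted carbon at nitrogen path to the substituted carbon at carbon path the barrier in electronic energy above the separated molecules at ωB97M-V/def2-TZVP//B3LYP-D3(BJ)/def2-SVP in the gas phase goes up by 2.3 kcal/mol, from 6.7 kcal/mol to 9.0 kcal/mol. The substituted carbon at nitrogen path is favoured over the substituted carbon at carbon path, of the paths computed. The two ring products can be set side by side as well: the reaction energy in electronic energy between the separate, relaxed molecules of the two sides at ωB97M-V/def2-TZVP//B3LYP-D3(BJ)/def2-SVP in the gas phase on the substituted carbon at nitrogen path, -74.8 kcal/mol, is lower than that on the substituted carbon at carbon path, -72.7 kcal/mol.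

In what do the two transition states differ? On their place along the path, the transition state is early in both paths. On the share of bond change reached, the mean share of their change in bond order that the two forming bonds have made at the transition state of the substituted carbon at nitrogen path, 19%, and that at the transition state of the substituted carbon at carbon path, 23%, are about the same. On the balance between the two new bonds, the synchronicity at the transition state of the substituted carbon at nitrogen path, 0.72, is smaller than that at the transition state of the substituted carbon at carbon path, 0.95. The same two transition states carry a second pair of barriers: the barrier in electronic energy above the separated molecules at B3LYP-D3(BJ)/def2-SVP in the gas phase on the substituted carbon at carbon path, 3.4 kcal/mol, is higher than that on the substituted carbon at nitrogen path, 1.8 kcal/mol.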